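The reactant `NC1(N)N[CH2:8][C:7]1(N)[OH:6]` is a four-membered ring made of one nitrogen and three carbons. C7 carries the hydroxyl group O6-H6 and an amino group. Its ring neighbour C8 is a methylene group bonded to the ring nitrogen. The remaining ring carbon bears two amino groups. In the product `NC(N)(N[CH3:8])[C:7](N)=[O:6]` the ring is open: C8 has become the methyl group of a methylamino unit, and C7 is the carbonyl carbon of a primary amide.

Four bonds are involved. C8-C7 breaks, O6-H6 breaks, C8-H6 forms, and C7-O6 rises to a double bond. The reacting atoms C7, O6, H6 and C8 form a ring of four atoms at the transition state.

What would one expect from the structures alone? The forecaster reasoned that opening the small ring and making a carbonyl group would give a large driving force. It reasoned that the amino group on C7 would support the developing carbonyl character and so make the climb easier. The forecaster judged that hydrogen transfer to a carbon atom would be intrinsically hard and would have to take a bent course, and its guessed barrier was set with both considerations in mind. From the driving force, the transition state was expected to lie early. On sequence, the forecaster thought that the hydrogen would leave O6 before its bond to C8 had appreciably formed. The path as a whole was expected to run in two stages through one saddle point, with carbon-carbon cleavage through the saddle and hydrogen transfer afterwards.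

Two conventions apply to the computed path: the level is B3LYP-D3(BJ)/def2-SVP in the gas phase and the energies are given in electronic energy, unless something else is named; a barrier is counted from the minimum at the reactant end of the path; and the bond orders are of Wiberg's kind, in the IAO basis.

The place to look on the way up is the ring bond between the two carbons, with the hydroxyl hydrogen as a reference: at 25% of the stretch of the path in which the bonds change the electronic energy at B3LYP-D3(BJ)/def2-SVP in the gas phase is 44.7 kcal/mol above the minimum at the reactant end of the path, with C8-H6 at 2.29 Å (bond order 0.01), O6-H6 at 0.97 Å (0.83), C8-C7 at 2.17 Å (0.59).

Where does the top of the path lie? In the calculation, the transition state comes at 70% of the stretch of the path in which the bonds change. Concerning its position: the blind forecast that the transition state would be early holds: judged by how far the bond changes have come, the transition state is early.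

The next thing to inspect is H6 and its two partners just beyond the top: at 74% of the stretch of the path in which the bonds change the electronic energy at B3LYP-D3(BJ)/def2-SVP in the gas phase is 53.7 kcal/mol above the minimum at the reactant end of the path, with C8-H6 at 1.78 Å (bond order 0.25), O6-H6 at 1.06 Å (0.57), C8-C7 at 2.50 Å (0.13).

How do the bonds stand relative to one another over the whole path? For the ring bond and the hydroxyl bond, along the path C8-C7 changes before O6-H6; for the ring bond and the new bond to hydrogen, along the path C8-H6 lags behind C8-C7. As to the two bonds of the migrating hydrogen, the blind forecast that O6-H6 would change before C8-H6 along the path does not hold: along the path O6-H6 and C8-H6 change together. The forecast that the path would run in two stages does not hold: the path runs in one stage.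

There remains the height of the climb. The path's own level yields a 54.3 kcal/mol barrier in electronic energy above the minimum at the reactant end of the path at B3LYP-D3(BJ)/def2-SVP in the gas phase. Single-point energies on the same geometries give a 57.6 kcal/mol barrier in electronic energy above the minimum at the reactant end of the path at ωB97M-V/def2-TZVP//B3LYP-D3(BJ)/def2-SVP in the gas phase. For the height, the blind forecast of 40.0 kcal/mol for the barrier in electronic energy above the minimum at the reactant end of the path at B3LYP-D3(BJ)/def2-SVP in the gas phase lies 14.3 kcal/mol under the calculated value.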